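Notes to self on one swapped group. Read the drawing before anything else: `C/[N:5]=[N+:8](\C)[N-:7]C(=O)C(F)(F)F` has a methyl on N5, a methyl on N8 and a trifluoroacetyl group on N7, and its partner `N#CC[C:2]#[CH:6]` has the cyanomethyl arm on C2 and a hydrogen on C6. The reaction as drawn, with labels: `C/[N:5]=[N+:8](\C)[N-:7]C(=O)C(F)(F)F.N#CC[C:2]#[CH:6]>>C[N:5]1[N:8](C)[N:7](C(=O)C(F)(F)F)[C:2](CC#N)=[CH:6]1`. Two bonds form, N5-C6 and N7-C2. The product `C[N:5]1[CH:6]=[C:2](CC#N)[N:7](C(=O)C(F)(F)F)[N:8]1C` has a five-membered ring. The comparison molecule is `C/[N:5]=[N+:8](\C)[N-:7]C`, with a methyl in place of the trifluoroacetyl group and everything else unchanged. So the group that varies sits directly on N7, an atom that takes one of the new bonds.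

The forecaster judged the alkyne to be essentially unactivated, so the filled orbital of the dipole would govern the reaction. The forecaster reasoned that a methyl on N7 would leave the negative charge there localized and keep that orbital high in energy. The forecaster expected the trifluoroacetyl group to pull the N7 lone pair into its carbonyl, which would stabilize the dipole and bring that orbital down. It reasoned that the transition state would have to pay for breaking this conjugation as N7 bonds to C2. The forecaster expected the methyl member to have the lower barrier, and it guessed a definite gap between the two.

Unless something else is named, barriers are counted from the separated molecules and given in electronic energy, in the gas phase, at ωB97M-V/def2-TZVP//B3LYP-D3(BJ)/def2-SVP. First the direction of the effect: the blind forecast that the methyl member would have the lower barrier does not hold: the barrier in electronic energy above the separated molecules at ωB97M-V/def2-TZVP//B3LYP-D3(BJ)/def2-SVP in the gas phase for the methyl member, 15.9 kcal/mol, is higher than that for the trifluoroacetyl member, 8.7 kcal/mol. The blind forecast of 4.0 kcal/mol for the gap by which the methyl member would lie below the other, both barriers taken in electronic energy above the separated molecules at ωB97M-V/def2-TZVP//B3LYP-D3(BJ)/def2-SVP in the gas phase, came out 11.2 kcal/mol too large. Stated on its own, the barrier in electronic energy above the separated molecules at ωB97M-V/def2-TZVP//B3LYP-D3(BJ)/def2-SVP in the gas phase of the methyl member lies 7.2 kcal/mol above that of the trifluoroacetyl member. For comparison, the barrier in electronic energy above the separated molecules at B3LYP-D3(BJ)/def2-SVP in the gas phase for the trifluoroacetyl member, 2.1 kcal/mol, is lower than that for the methyl member, 11.6 kcal/mol.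

On to the transition states. The charges are IAO charges and the bond orders are of Wiberg's kind, in the IAO basis, at B3LYP-D3(BJ)/def2-SVP. The changed group stands on N7. The bond to ask about next is N7-C2. The two members are about the same in the N7-C2 distance, the charge on N7 and the charge on C6, all at the transition state. Now N5-C6, the other new bond. The trifluoroacetyl member shows an N5-C6 distance of 2.06 Å at the transition state of the trifluoroacetyl member, and the methyl member shows an N5-C6 distance of 2.09 Å at the transition state of the methyl member. Bond by bond inside each member, N5-C6 at the transition state of the trifluoroacetyl member, 2.06 Å, is shorter than N7-C2, 2.20 Å, and N5-C6 at the transition state of the methyl member, 2.09 Å, is shorter than N7-C2, 2.17 Å. By bond progress, at the transition state of the trifluoroacetyl member, N5-C6 and N7-C2 are about equally far along, and N5-C6 and N7-C2 are about equally far along at the transition state of the methyl member. Along the path as a whole, the transition state is early in both members. As for where the step ends, the reaction energy in electronic energy between the separate, relaxed molecules of the two sides at ωB97M-V/def2-TZVP//B3LYP-D3(BJ)/def2-SVP in the gas phase for the methyl member, -56.7 kcal/mol, is higher than that for the trifluoroacetyl member, -64.8 kcal/mol.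

Charges on the reacting atoms come next. The charge on N5 at the transition state of the trifluoroacetyl member, -0.18 e, is more positive than that at the transition state of the methyl member, -0.23 e. Over on the alkyne, the charge on C2 at the transition state of the methyl member, -0.06 e, is more negative than that at the transition state of the trifluoroacetyl member, 0.00 e. How does the barrier sit with the charge on C2 in this pair?

In this pair the lower barrier in electronic energy above the separated molecules at ωB97M-V/def2-TZVP//B3LYP-D3(BJ)/def2-SVP in the gas phase goes with the less negative charge on C2 at the transition state.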